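Let us start with what sits on the reacting atoms in `C[C:2](F)=[CH2:1].Fc1cc(F)cc([C:7](=[O:10])[O:6][OH:8])c1>>C[C@:2]1(F)[CH2:1][O:8]1.Fc1cc(F)cc([C:7]([OH:10])=[O:6])c1`. C2 carries a fluorine and a methyl group, and C1 is a methylene end. On the other partner O8 carries H8 and is joined to O6. O6 sits on C7, and C7 carries the carbonyl oxygen O10 and a ring with two fluorines. Three bonds form: C1-O8, C2-O8 and H8-O10. Two break: O8-H8 and O8-O6. C1-C2 drops to a single bond, O6-C7 rises to a double bond and C7-O10 drops to a single bond.

The step drawn here, read from left to right, is an epoxidation of an alkene by a peracid (the Prilezhaev reaction).

What did the forecaster make of these structures? The forecaster reasoned that the methyl on C2 would speed the step and that the fluorine there would draw density out of the pi system. The forecaster judged this alkene slightly less reactive than a monoalkyl alkene. The forecaster reasoned that the two ring fluorines would make the peroxide oxygen more electrophilic and would lower the barrier. The forecaster concluded that the barrier would lie a little below that of a plain alkyl alkene with a simple peracid. The forecaster reasoned that giving up a carbon-carbon pi bond and a weak oxygen-oxygen bond for two strong carbon-oxygen bonds would be strongly downhill. The forecaster expected the fluorine on the product ring to cost some of that.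

Turning to the calculation, here the level is ωB97M-V/def2-TZVP//B3LYP-D3(BJ)/def2-SVP in the gas phase, energies are told in electronic energy and a barrier is measured from the separated molecules, save where something else is named. We begin with a 22.3 kcal/mol barrier above the separated molecules, in electronic energy at ωB97M-V/def2-TZVP//B3LYP-D3(BJ)/def2-SVP in the gas phase. Concerning the height of the climb, the blind forecast of 14.0 kcal/mol for the barrier in electronic energy above the separated molecules at ωB97M-V/def2-TZVP//B3LYP-D3(BJ)/def2-SVP in the gas phase was 8.3 kcal/mol too low.

Now we walk through the kinds of energy at this same saddle point. The zero-point term brings us to a 22.0 kcal/mol barrier above the separated molecules, in electronic energy with zero-point energy at ωB97M-V/def2-TZVP//B3LYP-D3(BJ)/def2-SVP in the gas phase. Next in line is a 22.0 kcal/mol barrier above the separated molecules, in enthalpy at ωB97M-V/def2-TZVP//B3LYP-D3(BJ)/def2-SVP in the gas phase.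

The free energy of activation is the gap in Gibbs free energy between the saddle point and the chosen zero. The harmonic treatment offers a 33.1 kcal/mol barrier above the separated molecules, in free energy (harmonic, 1 atm) at ωB97M-V/def2-TZVP//B3LYP-D3(BJ)/def2-SVP in the gas phase. Grimme's treatment of the low modes gives us a 34.6 kcal/mol barrier above the separated molecules, in free energy (low modes after Grimme, 1 atm) at ωB97M-V/def2-TZVP//B3LYP-D3(BJ)/def2-SVP in the gas phase. A change of standard state on the harmonic treatment brings a 31.2 kcal/mol barrier above the separated molecules, in free energy (harmonic, 1 M) at ωB97M-V/def2-TZVP//B3LYP-D3(BJ)/def2-SVP in the gas phase. The same standard state with Grimme's low modes gives a 32.7 kcal/mol barrier above the separated molecules, in free energy (low modes after Grimme, 1 M) at ωB97M-V/def2-TZVP//B3LYP-D3(BJ)/def2-SVP in the gas phase.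

Where do we start the count? The two partners also form a complex, and that minimum is a zero of its own. From there we write a 26.1 kcal/mol barrier above the complex of the two partners, in electronic energy at ωB97M-V/def2-TZVP//B3LYP-D3(BJ)/def2-SVP in the gas phase. The free energy from that zero appears as a 27.1 kcal/mol barrier above the complex of the two partners, in free energy (harmonic, 1 M) at ωB97M-V/def2-TZVP//B3LYP-D3(BJ)/def2-SVP in the gas phase.

How far apart do the two zeros lie? Counted from the complex of the two partners the barrier in electronic energy at B3LYP-D3(BJ)/def2-SVP in the gas phase is 5.9 kcal/mol higher than counted from the separated molecules. One caution: in a basis of this size each partner borrows the other's basis functions once the two are close, which lowers the complex and the transition state by a few kcal/mol against the separated molecules (basis-set superposition).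

Now we go to where the step leads. The two sides stand at a reaction energy that comes to -54.5 kcal/mol between the separate, relaxed molecules of the two sides, in electronic energy at ωB97M-V/def2-TZVP//B3LYP-D3(BJ)/def2-SVP in the gas phase. The blind forecast of -50.0 kcal/mol for the reaction energy in electronic energy between the separate, relaxed molecules of the two sides at ωB97M-V/def2-TZVP//B3LYP-D3(BJ)/def2-SVP in the gas phase was 4.5 kcal/mol too high. The path itself has a reaction energy that comes to -61.6 kcal/mol between the minima at the two ends of the path, in electronic energy at ωB97M-V/def2-TZVP//B3LYP-D3(BJ)/def2-SVP in the gas phase. The geometry level has a reaction energy that comes to -62.6 kcal/mol between the minima at the two ends of the path, in electronic energy at B3LYP-D3(BJ)/def2-SVP in the gas phase.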